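`CO[c:9]1[cH:4][cH:6]o[cH:8]1.C[CH:2]=[O:3]>>CO[C:9]1=[CH:4][C@H:6]2O[C@@H:8]1[C@@H:2](C)[O:3]2`

`CO[c:9]1[cH:4][cH:6]o[cH:8]1.CC[CH:2]=[O:3]>>CC[C@H:2]1[C@@H:8]2O[C@@H:6]([CH:4]=[C:9]2OC)[O:3]1`

As drawn, from left to right, either reaction is a hetero-Diels-Alder reaction of a diene with a heterodienophile.

One group separates the two reactions: the methyl member has a methyl group on C2, and the ethyl member has an ethyl group there. The aldehyde is thus acetaldehyde in the methyl member and propanal in the ethyl member, and its carbon-oxygen double bond, C2-O3, is the heterodienophile. The diene in each reaction is a furan with a methoxy group on C9. In its five-membered ring, C6 and C8 stand beside the ring oxygen, C9 is bonded to C8, and C4 is bonded to C6. Two bonds form: C8-C2 joins the aldehyde carbon to the furan, and C6-O3 joins the aldehyde oxygen to it. No bond breaks outright. C2-O3 drops to a single bond, C8-C9 drops to a single bond, C4-C6 drops to a single bond, and C9-C4 rises to a double bond. The varied group therefore sits directly on an atom that gains a bond. Each product is bicyclic: the bridgeheads C6 and C8 are linked by the furan oxygen, by C4 and C9, and by O3 and C2. The methoxy group stays on C9, at the new double bond.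

No structure is optimised anew for either level: the geometries are those of B3LYP-D3(BJ)/def2-SVP; at 1.0 kcal/mol or less a gap counts as too close to call; electronic energy and the gas phase apply to every barrier here; for either member a barrier is the height above the separated molecules. At B3LYP/def2-SVP one finds a barrier of 25.6 kcal/mol for the methyl member and of 26.7 kcal/mol for the ethyl member: the two lie 1.1 kcal/mol apart, and the methyl member has the lower barrier. At B3LYP-D3(BJ)/def2-SVP the barrier is 19.2 kcal/mol for the methyl member and 19.2 kcal/mol for the ethyl member; to the tenth there is no gap: too close to call. Between B3LYP/def2-SVP and B3LYP-D3(BJ)/def2-SVP the two barriers move by -6.4 kcal/mol (the methyl member) and -7.5 kcal/mol (the ethyl member); taken as the ethyl member's barrier less the methyl member's, the gap is +1.1 kcal/mol at B3LYP/def2-SVP and 0.0 kcal/mol at B3LYP-D3(BJ)/def2-SVP, a move of 1.1 kcal/mol. Among 509 counted pairs that 516 reactions of the class form, by size, the median move is 7.2 kcal/mol for a barrier and 0.3 kcal/mol for a gap, and eight gaps of ten move by 0.8 kcal/mol or less; the order that is called at B3LYP/def2-SVP, in 349 pairs, stands at B3LYP-D3(BJ)/def2-SVP in 322, is turned round in 2 and is too close to call in 25; the count takes in this pair too. For a further pair of this class, what the gap is at B3LYP/def2-SVP serves as the estimate at B3LYP-D3(BJ)/def2-SVP, and eight of ten stay within 0.8 kcal/mol of that; a single barrier is another matter: its median move, 7.2 kcal/mol, is at least twice the gap's, 0.3 kcal/mol; what is counted is what the change of level does to a pair's gap, not the error of either level. With 1.1 kcal/mol, the move of this pair's gap lies beyond the allowance of 0.8 kcal/mol; the pair's order, called at B3LYP/def2-SVP, comes too close to call at B3LYP-D3(BJ)/def2-SVP.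

How often such an estimate holds was counted on some computed cases of the class; for further cases it may hold less often.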